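`CC(=O)c1ccc(-c2cc[n:9][c:3]([N:5]=[N+:7]=[N-:4])c2)cc1`

One bond has to be made, N9-N4, between the ring nitrogen N9 and the terminal azide nitrogen N4, and none has to be broken as the structures are drawn; C3-N5, the link from a ring carbon to the azide group, gains double-bond character. The reactant is `CC(=O)c1ccc(-c2cc[n:9][c:3]([N:5]=[N+:7]=[N-:4])c2)cc1`, a pyridine ring with two substituents. Its ring nitrogen is N9, and the ring carbon next to it, C3, carries the azide group. That group is a chain of three nitrogens: N5 is attached to C3, N7 is the central atom with a formal positive charge, and N4 is the terminal atom with a formal negative charge. The second substituent is a benzene ring, attached to the pyridine carbon opposite N9; one ring carbon bearing a hydrogen separates that position from C3. The benzene ring is para-disubstituted: across from its link to the pyridine it carries an acetyl group, a ketone carbonyl with a methyl group on it. The product is `CC(=O)c1ccc(-c2cc[n:9]3[c:3](c2)[n:5][n:7][n:4]3)cc1`, an isomer of the reactant, drawn with no formal charges. The atoms C3, N5, N7, N4 and N9 now make up a five-membered ring, a tetrazole with four nitrogens and one carbon, and this ring shares the atoms N9 and C3 with the six-membered ring. N9 is now bonded to three ring neighbours. The six-membered ring still holds five carbons and N9, with three hydrogens on its carbons. The benzene ring stays on the same carbon as in the reactant, and the acetyl group stays on the benzene ring, unchanged.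

57 reactions that we have computed ourselves make up a card of this reaction's class: each, as drawn, an azide-tetrazole ring closure, each with a path that joins its two ends; all of them start from a 2-azidopyridine with a group at position 4. A barrier counts from the minimum at the reactant end of the path; all energies are electronic, at ωB97M-V/def2-TZVP//B3LYP-D3(BJ)/def2-SVP in the gas phase. The card's median barrier is 20.1 kcal/mol, and eight of ten of its barriers lie between 19.7 kcal/mol and 20.4 kcal/mol. Tried on its own members, each left out in turn, the median of the others misses the calculated barrier by 0.2 kcal/mol on the mean; 100% of these estimates lie within two kcal/mol. This reaction's own estimate, made without it, is 20.1 kcal/mol. Calculated, the barrier is 20.2 kcal/mol. This barrier lies inside the span in which eight of ten of the card's barriers lie. The estimate is 0.1 kcal/mol too low; this miss is about as large as the card's mean error, 0.2 kcal/mol. At the saddle point, N9-N4 measures 1.97 Å to 1.99 Å in eight of ten of the card's reactions, 1.98 Å by the card's estimate and 1.98 Å in the calculation. The saddle point is early, judged by how far the bond changes have come.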